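Exam question: in the reaction `[H]/N=[CH:4]\[C:5](=[O:3])[N:2](C)CC>>[O+:3]#[C-:5].[H]/N=[CH:4]\[N:2](C)CC`, is it the carbonyl carbon of the amide group whose charge changes most toward the negative on the way to the transition state?

Model answer. The reactant `[H]/N=[CH:4]\[C:5](=[O:3])[N:2](C)CC` is an amide whose carbonyl carbon sits between an imine carbon and a nitrogen bearing a methyl and an ethyl group. It goes to carbon monoxide, `[O+:3]#[C-:5]`, and an amidine, `[H]/N=[CH:4]\[N:2](C)CC`. N2-C4 forms; C5-C4 breaks and N2-C5 breaks. As to the carbon monoxide and the amidine, where the path ends, the product molecules lie side by side in one complex.

Atom by atom, the IAO charge, at B3LYP-D3(BJ)/def2-SVP, in e at the reactant end of the path, then at the transition state, then at the product end: O3 -0.49, -0.30, -0.18; C5 0.36, 0.26, 0.18; C4 -0.02, 0.10, 0.12; N2 -0.16, -0.16, -0.18.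

The carbonyl carbon of the drawing, bonded to the imine carbon, the amide nitrogen and the oxygen, is C5, and among the labelled atoms C5 has become more negative by 0.10 e on the way to the transition state, more than any other. Its neighbour O3 is the carbonyl oxygen, bonded to C5 alone, and among the labelled atoms O3 has become more positive by 0.19 e on the way to the transition state, more than any other.

Once more in the order reactant end of the path, transition state, product end, the bonds that change have these Wiberg orders (IAO basis, at B3LYP-D3(BJ)/def2-SVP): N2-C4 0.01, 0.64, 1.18; C5-C4 0.95, 0.71, 0.00; N2-C5 1.23, 0.58, 0.00; C5-O3 1.66, 2.04, 2.51.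

N2-C4 joins the amide nitrogen to the imine carbon, C5-C4 is the bond from the carbonyl carbon to that same imine carbon, and of the bonds that form or break, N2-C4, which forms, has come furthest at the transition state, 54% of its change in bond order, and C5-C4, which breaks, least, 26%.

A synchronicity of 1 would mean that the bonds that form or break (N2-C4, C5-C4 and N2-C5) have all gone through the same share of their change in bond order at the transition state; it is 0.79, and the bonds that only change their order are not counted in it.

Added up over the changing bonds that end at one atom, the Wiberg orders at the reactant end of the path, at the transition state and at the product end come to: C5 (C5-C4, N2-C5 and C5-O3): 3.84, 3.33, 2.51, at the transition state neither lowest nor highest by as much as 0.10.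

For the departure of the carbonyl group as carbon monoxide the calculation finds a 79.0 kcal/mol barrier in electronic energy above the minimum at the reactant end of the path at ωB97M-V/def2-TZVP//B3LYP-D3(BJ)/def2-SVP in the gas phase.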